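The bonds to be made and broken stand in `COC(=O)C[N:8]=[C:3]=[N:9]C.[O:2]=[CH:6][OH:4]>>COC(=O)C[NH:8]/[C:3](=[N:9]/C)[O:2][CH:6]=[O:4]`: N8-H4 and C3-O2 form, and O4-H4 breaks. The step drawn here, read from left to right, is an addition of a carboxylic acid to a carbodiimide over a ring of six, giving the O-acylisourea. Reading the drawing atom by atom, H4 leaves O4 of the acid and ends on N8, the nitrogen that carries the methylene group of the ester side chain. O2, the carbonyl oxygen of the acid, ends on C3, the carbon between the two nitrogens. In the drawn product N8-C3 drops to a single bond and O2-C6 drops to a single bond, while C6-O4 rises to a double bond. O4 is thus the carbonyl oxygen of the product, and N9 still carries its methyl group.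

The saddle point and the minima on both sides of it were optimised at B3LYP-D3(BJ)/def2-SVP; B3LYP/def2-SVP and B3LYP/6-31G(d) enter as single points on those structures. What does each single point do to the barrier of the optimisation level? What height does each level assign to this saddle point? And how does the height depend on where the count begins? Unless something else is named, an energy here is an electronic energy at B3LYP-D3(BJ)/def2-SVP in the gas phase and a barrier is counted from the separated molecules.

Of the two single points, one shares its basis set with the optimisation: with B3LYP-D3(BJ)/def2-SVP as the reference, B3LYP/def2-SVP//B3LYP-D3(BJ)/def2-SVP gives a barrier, counted from the separated molecules, that is 4.5 kcal/mol higher, in electronic energy in the gas phase. The other has a basis set of its own: with B3LYP-D3(BJ)/def2-SVP as the reference, B3LYP/6-31G(d)//B3LYP-D3(BJ)/def2-SVP gives a barrier, counted from the separated molecules, that is 5.7 kcal/mol higher, in electronic energy in the gas phase (this shift includes the effect of dropping the dispersion correction). Now the heights themselves. The optimisation level assigns the step a 1.2 kcal/mol barrier above the separated molecules, in electronic energy at B3LYP-D3(BJ)/def2-SVP in the gas phase. The single point sharing its basis set yields a 5.7 kcal/mol barrier above the separated molecules, in electronic energy at B3LYP/def2-SVP//B3LYP-D3(BJ)/def2-SVP in the gas phase. The remaining single point yields a 6.9 kcal/mol barrier above the separated molecules, in electronic energy at B3LYP/6-31G(d)//B3LYP-D3(BJ)/def2-SVP in the gas phase.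

Now the two ends of the step. The optimisation level assigns it a reaction energy that comes to -20.6 kcal/mol between the separate, relaxed molecules of the two sides, in electronic energy at B3LYP-D3(BJ)/def2-SVP in the gas phase. The single point sharing its basis set yields a reaction energy that comes to -15.9 kcal/mol between the separate, relaxed molecules of the two sides, in electronic energy at B3LYP/def2-SVP//B3LYP-D3(BJ)/def2-SVP in the gas phase. The remaining single point yields a reaction energy that comes to -16.2 kcal/mol between the separate, relaxed molecules of the two sides, in electronic energy at B3LYP/6-31G(d)//B3LYP-D3(BJ)/def2-SVP in the gas phase.

The last question concerns the start of the count. The same saddle point also has a 15.8 kcal/mol barrier above the complex of the two partners, in electronic energy at B3LYP-D3(BJ)/def2-SVP in the gas phase. Counted from the complex of the two partners the barrier in electronic energy at B3LYP-D3(BJ)/def2-SVP in the gas phase is 14.6 kcal/mol higher than counted from the separated molecules. Keep basis-set superposition in mind: with a double-zeta basis, partners that sit close use each other's basis functions, so the complex and the saddle point both come out a few kcal/mol too low relative to the separated molecules.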